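`Clc1ccc([C:6]#[N+:1][S-:4])cc1.C[C:3]#[C:5]Br`

Two bonds have to be made in this reaction, C6-C3 and S4-C5, and the drawing marks none for breaking: `Clc1ccc([C:6]#[N+:1][S-:4])cc1.C[C:3]#[C:5]Br>>C[c:3]1[c:6](-c2ccc(Cl)cc2)[n:1][s:4][c:5]1Br`. On the left, the chlorophenyl ring carries C6, C6 is triply bonded to N1, and N1 carries S4. N1 is drawn with the positive charge and S4 with the negative one. The other partner is a short chain: a methyl group on C3, a triple bond from C3 to C5, and a bromine on C5. C6 ends up joined to C3 and S4 to C5, so the chlorophenyl group, the methyl group and the bromine end up on three neighbouring ring carbons. The product is a ring of five atoms: three carbons, a nitrogen and a sulfur. Both triple bonds on the left, C6-N1 and C3-C5, become ring bonds on the right. The charges drawn on N1 and S4 are gone on the right, and those two atoms stay bonded to each other inside the ring. The chlorine on the benzene ring takes no part in the drawn change, and no hydrogen moves anywhere in the drawing.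

The step drawn here, read from left to right, is a 1,3-dipolar cycloaddition of a nitrile sulfide to an alkyne.

Anyone planning to make this ring wants two things from the calculation: the height of the climb and the place of its top along the way. Unless something else is named, an energy here is an electronic energy at B3LYP-D3(BJ)/def2-SVP in the gas phase, and a barrier is counted from the complex of the two partners. Bond orders are Wiberg bond orders in the IAO basis.

Watch the two new bonds, C6-C3 and S4-C5. 2% into the stretch of the path in which the bonds change, the electronic energy at B3LYP-D3(BJ)/def2-SVP in the gas phase stands at 14.5 kcal/mol above the complex of the two partners; C6-C3 is 2.71 Å long (bond order 0.05), S4-C5 is 2.85 Å long (0.08).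

Where does the transition state lie? The transition state comes at 25% of the stretch of the path in which the bonds change. Judged by how far the bond changes have come, the transition state is early.

How high is the climb to it? The calculation puts it at a barrier of 18.5 kcal/mol in electronic energy above the complex of the two partners at B3LYP-D3(BJ)/def2-SVP in the gas phase. Beside that stands a barrier of 20.1 kcal/mol in electronic energy above the complex of the two partners at ωB97M-V/def2-TZVP//B3LYP-D3(BJ)/def2-SVP in the gas phase. The path runs in one stage.

The atoms to keep an eye on now are C3 and C5, the two carbons of the triple bond on the left. Turn back to C6-C3 and S4-C5, and to the ring they close. 75% into the stretch of the path in which the bonds change, the electronic energy at B3LYP-D3(BJ)/def2-SVP in the gas phase stands at 26.4 kcal/mol below the complex of the two partners; C6-C3 is 1.69 Å long (bond order 0.94), S4-C5 is 2.16 Å long (0.87). The point at 75% of that stretch is not the path's end: its energy stands 46.2 kcal/mol above the minimum at the product end of the path. For the whole path, the calculation gives a -72.6 kcal/mol reaction energy in electronic energy between the minima at the two ends of the path at B3LYP-D3(BJ)/def2-SVP in the gas phase. On the same geometries the more reliable ωB97M-V/def2-TZVP gives this step a reaction energy of -82.3 kcal/mol.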